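`COC(=O)[N:1]=[N+:2]=[N-:4].C1CC([CH:5]=[CH2:8])C1`

Five atoms form the ring in which the bonds change: N1, N2 and N4 of the azide chain, and C5 and C8 of the alkene. The reaction as drawn is `COC(=O)[N:1]=[N+:2]=[N-:4].C1CC([CH:5]=[CH2:8])C1>>COC(=O)[N:1]1[N:2]=[N:4][CH2:8][C@H:5]1C1CCC1`. As drawn, from left to right, this step is a 1,3-dipolar cycloaddition of an azide to an alkene.

The azide `COC(=O)[N:1]=[N+:2]=[N-:4]` carries a methoxycarbonyl group on N1, and its chain runs from N1 through N2, which bears the formal positive charge, to N4, which bears the formal negative charge. The alkene `[CH2:8]=[CH:5]C1CCC1` carries a cyclobutyl ring on C5, while C8 is a methylene end with two hydrogens. In the product `COC(=O)[N:1]1[N:2]=[N:4][CH2:8][C@H:5]1C1CCC1` the atoms N1, N2, N4, C8 and C5 are closed into one ring, in that sequence around it, and both formal charges are gone. The methoxycarbonyl group stays on N1, the cyclobutyl ring stays on C5, and C5 is drawn there as a stereocentre. Every atom of the two partners stays in the product.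

Two bonds form, N1-C5 and N4-C8, and each joins an end of the azide chain to an alkene carbon. The bond C5-C8 drops to a single bond, and N1-N2 drops to a single bond. N2-N4 is drawn as a double bond on both sides of the arrow.

The path is now followed from the reactant end. Here the level is B3LYP-D3(BJ)/def2-SVP in the gas phase, energies are told in electronic energy and a barrier is measured from the complex of the two partners, save where something else is named. The bond orders are of Wiberg's kind, in the IAO basis. How far apart do N1 and C5 stand, and N4 and C8? Once 3% of the stretch of the path in which the bonds change lies behind, the electronic energy at B3LYP-D3(BJ)/def2-SVP in the gas phase has come to 9.4 kcal/mol above the complex of the two partners; N1-C5 measures 2.53 Å (bond order 0.06), N4-C8 measures 2.66 Å (0.06).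

Where does the transition state lie? The transition state lies at 44% of the stretch of the path in which the bonds change. How high is the transition state? It carries a barrier that comes to 16.6 kcal/mol in electronic energy above the complex of the two partners at B3LYP-D3(BJ)/def2-SVP in the gas phase, and beside it stands a barrier that comes to 21.8 kcal/mol in electronic energy above the complex of the two partners at ωB97M-V/def2-TZVP//B3LYP-D3(BJ)/def2-SVP in the gas phase. How far have the two forming bonds come at the transition state? The two forming bonds have made 34% of their change in bond order at the transition state, on average: by that measure (under 40% early, over 60% late) it is early; where it lies on the way, in per cent of the stretch, is another measure. The path has a single stage.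

And N1-C5 and N4-C8 beyond the transition state? Once 50% of the stretch of the path in which the bonds change lies behind, the electronic energy at B3LYP-D3(BJ)/def2-SVP in the gas phase has come to 16.3 kcal/mol above the complex of the two partners; N1-C5 measures 2.17 Å (bond order 0.33), N4-C8 measures 2.02 Å (0.47). The path goes on beyond the point at 50% of that stretch: the energy there is still 42.5 kcal/mol above the minimum at the product end of the path. The calculation assigns the step a reaction energy of -26.2 kcal/mol in electronic energy between the minima at the two ends of the path at B3LYP-D3(BJ)/def2-SVP in the gas phase.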